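Start with what sits at the reacting atoms in this reaction, as drawn: `CCOC(=O)C[C:6](C)([CH3:8])[Se@:9](C)=[O:2]>>CCOC(=O)C[C:6](C)=[CH2:8].C[Se:9][OH:2]`. As drawn, from left to right, this step is a selenoxide syn elimination.

Look at C6 in the reactant. What does it carry? Four groups: a methyl group, C8, which is a second methyl carbon and holds H8, a methylene that leads on to the ethyl ester, and Se9. You will find no hydrogen on C6 itself. The ester group stands one carbon away from C6. And Se9? Besides C6, it carries a methyl group and O2, which is drawn with a double bond to selenium.

Now, which bonds change? H8 passes from C8 to O2: the H8-C8 bond breaks and the H8-O2 bond forms. The C6-Se9 bond breaks as well. What is new in the products? C8-C6 rises to a double bond, and C8 is now a methylene end on the ester's carbon chain. O2 now bears the former H8 and is joined to Se9 by a single bond, in a separate selenium molecule.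

Electronic energies in the gas phase, barriers from the reactant at its lowest located minimum; both levels on geometries from B3LYP-D3(BJ)/def2-SVP. 23.5 kcal/mol at M06-2X/def2-TZVP, 24.0 kcal/mol at ωB97M-V/def2-TZVP: this step's barrier moves by +0.5 kcal/mol between the two. The median move among 151 steps of its class computed alike is +0.7 kcal/mol; eight of ten are found in the span from +0.4 kcal/mol to +1.1 kcal/mol: this step lies inside that span. The ωB97M-V/def2-TZVP barrier of a next step computed alike is estimated from its M06-2X/def2-TZVP barrier by adding the class's median, and 0.4 kcal/mol is the allowance: the sum lay that near in eight of ten or more of the steps counted. This step's own barriers, 23.5 kcal/mol at M06-2X/def2-TZVP and 24.0 kcal/mol at ωB97M-V/def2-TZVP, differ by 0.5 kcal/mol; once the median is added the distance is 0.2 kcal/mol (the sum: 24.2 kcal/mol): within the allowance. This step is itself among the 151 steps counted.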